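The reaction as drawn is `CO[C:9]([O:7][CH2:8][C:1](c1ccc([N+](=O)[O-])cc1)=[CH2:3])=[S:6]>>CO[C:9](=[O:7])[S:6][CH2:3][C:1](c1ccc([N+](=O)[O-])cc1)=[CH2:8]`. On C1, the middle carbon of a three-carbon chain, sits a benzene ring with a nitro group para to C1. C1 stands next to both carbons that react. C8 is a methylene group joined to O7, and C3 is the methylene end of the double bond C1-C3. At the other end of the molecule, C9 carries a methoxy group, O7 and a double bond to sulfur S6, which is bound to C9 alone. The starting material is a thiocarbonyl compound, with the three-carbon chain hanging on C9 through O7.

In the reaction, S6 reaches across to C3, where the new bond S6-C3 forms, and O7-C8 breaks. C9-O7 rises to a double bond and S6-C9 drops to a single bond. Along the chain, C8-C1 rises to a double bond and C1-C3 drops to a single bond. The atoms S6, C9, O7, C8, C1 and C3 make up a ring of six atoms at the saddle point, in chair shape. The product is a carbonyl compound in which C9 bears the sulfur as a single-bonded neighbour, C3 is a methylene group on sulfur, and C8 is the new methylene end of the double bond.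

33 reactions that we have computed ourselves make up a card (a summary in numbers, counted over reactions of one class) of this reaction's class: each is, as drawn, a [3,3] rearrangement of an O-allylic thiono compound to the S-allylic thiolo compound, drawn as one step; all of them start from an O-allyl O-methyl thionocarbonate with a group on the middle carbon of the allyl part; of each the card counts the path that passes through a chair-shaped saddle point. At ωB97M-V/def2-TZVP//B3LYP-D3(BJ)/def2-SVP in the gas phase, all energies are electronic; a barrier counts from the minimum at the reactant end of the path. Half of the card's barriers lie under 29.0 kcal/mol, half over it; the middle eight tenths reach from 27.4 kcal/mol to 32.7 kcal/mol. As an estimate for a member left out, the median of the others has a mean absolute error of 1.6 kcal/mol; for 73% of the members it lies within two kcal/mol. This reaction's own estimate, made without it, is 28.9 kcal/mol. The barrier that the calculation finds for this reaction is 31.5 kcal/mol. This reaction's barrier falls inside the span of eight of ten of the card's barriers. The estimate stands 2.6 kcal/mol too low, which is larger than the 1.6 kcal/mol that the card errs by on the mean. At the saddle point, for S6-C3 eight of ten of the card's reactions have 2.55 Å to 2.64 Å, the card estimates 2.61 Å, and the calculation gives 2.53 Å; for O7-C8 eight of ten of the card's reactions have 1.88 Å to 1.95 Å, the card estimates 1.92 Å, and the calculation gives 1.86 Å.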